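Student: When hydrogen adds across this three-atom unit, what happens to the bonds along the way, and where is the top of the hill?

Tutor: Let us start at the reactant end, with both molecules still intact. One partner is `C/[N:9]=[NH+:1]/[CH2-:5]`. Read it from the right: C5 is a methylene end with a formal negative charge, N1 beside it carries a hydrogen and a formal positive charge, and N9 is drawn with a double bond to N1 and bears a methyl group. The other partner is `[H][H]`, just two hydrogen atoms, Ha and Hb, joined to each other. The product is `C[NH:9][NH:1][CH3:5]`, in which every drawn bond is single and the formal charges are gone.

Comparing the two sides tells us what has to happen. C5-Hb forms, N9-Ha forms, and Ha-Hb breaks. The hydrogen molecule therefore spans the two outer atoms of the chain, and the reacting atoms C5, N1, N9, Ha and Hb make up a ring of five atoms at the transition state.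

That leaves three open questions. Do the hydrogen atoms part while the new bonds are being made, or in separate phases? Where on the path does the transition state lie? And how high is it?

Two conventions are needed now: by bond order is meant the Wiberg bond order in the IAO basis, by charge the IAO charge. Also, energies are given in electronic energy at B3LYP-D3(BJ)/def2-SVP in the gas phase, unless something else is named, and a barrier is counted from the complex of the two partners.

Now walk along the path. Look at the distances from each hydrogen atom to its future neighbour, and at the hydrogen molecule itself: 3% into the stretch of the path in which the bonds change, the electronic energy at B3LYP-D3(BJ)/def2-SVP in the gas phase stands at 4.9 kcal/mol above the complex of the two partners; C5-Hb is 2.32 Å long (bond order 0.05), N9-Ha is 1.99 Å long (0.08), Ha-Hb is 0.81 Å long (0.91).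

The next thing to watch is the same three contacts at the top of the energy profile. On its location, the transition state lies at 58% of the stretch of the path in which the bonds change. Taking stock of the three bonds there, 58% into the stretch of the path in which the bonds change, the electronic energy at B3LYP-D3(BJ)/def2-SVP in the gas phase stands at 16.9 kcal/mol above the complex of the two partners; C5-Hb is 1.70 Å long (bond order 0.35), N9-Ha is 1.50 Å long (0.38), Ha-Hb is 0.95 Å long (0.55).

With both points in front of you, compare the lengths and bond orders yourself, contact by contact.

Now to the question of sequence. As for the general form of the process, along the path the bonds change in one stage. For the breaking bond and the new bond to carbon, along the path Ha-Hb and C5-Hb change together. For the breaking bond and the new bond to nitrogen, along the path Ha-Hb and N9-Ha change together.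

What remains is the height. On the geometries we have just followed, the calculation gives a barrier of 16.9 kcal/mol in electronic energy above the complex of the two partners at B3LYP-D3(BJ)/def2-SVP in the gas phase. Re-evaluating the energy on those same geometries yields a barrier of 18.3 kcal/mol in electronic energy above the complex of the two partners at ωB97M-V/def2-TZVP//B3LYP-D3(BJ)/def2-SVP in the gas phase.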